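A: One bond has to be made and one broken in `CC(C)/[C:10](=[C:8](\C)[CH-:4][N+:3]#[C:9]C)[CH3:5]>>CC(C)[C:10](/[C:8](C)=[CH:4]\[N:3]=[CH:9]\C)=[CH2:5]`: H5-C9 forms and H5-C5 breaks.

B: Start with the left side. Name the atoms that link C5 to C9.

A: C5 is a methyl carbon on C10, and C10 also carries an isopropyl group. C10 is double-bonded to C8, which bears a methyl group of its own. C8 is joined to C4, a carbon with one hydrogen and the formal negative charge. C4 is bonded to N3, which has the formal positive charge, and N3 is triple-bonded to C9, which bears the other methyl group. That makes a chain of six atoms, with H5 on C5 at one end and C9 at the other.

B: And the right side?

A: The former H5 stands on C9, and C9 is double-bonded to N3. C5 is now a methylene end. C5-C10 rises to a double bond, C8-C4 rises to a double bond, and C10-C8 drops to a single bond. Both formal charges are gone.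

A: The step drawn here, read from left to right, is a [1,6] shift of hydrogen from a methyl group, cis to the dipole on the far carbon of the vinyl group, to the nitrile carbon of a C-vinyl nitrile ylide, giving a 2-azatriene.

B: Fix the terms for the numbers, then take me along the path.

A: Unless something else is named, an energy here is an electronic energy at B3LYP-D3(BJ)/def2-SVP in the gas phase and a barrier is counted from the minimum at the reactant end of the path. By bond order is meant the Wiberg bond order in the IAO basis.

A: For the two bonds at H5, in the calculation, the point at 51% of the stretch of the path in which the bonds change has an electronic energy at B3LYP-D3(BJ)/def2-SVP in the gas phase of 9.2 kcal/mol above the minimum at the reactant end of the path, with 1.55 Å for H5-C9 (bond order 0.26), 1.21 Å for H5-C5 (0.67).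

B: Where does the transition state lie?

A: The transition state is reached at 56% of the stretch of the path in which the bonds change. The path runs in one stage.

B: How high is it?

A: The calculation gives a barrier of 9.8 kcal/mol at B3LYP-D3(BJ)/def2-SVP in the gas phase, in electronic energy, above the minimum at the reactant end of the path. Beside it stands a barrier of 13.4 kcal/mol at ωB97M-V/def2-TZVP//B3LYP-D3(BJ)/def2-SVP in the gas phase, in electronic energy, above the minimum at the reactant end of the path.

B: Is that transition state early or late?

A: At the transition state the two forming and breaking bonds stand, on average, at 41% of their change in bond order; under 40% counts as early and over 60% as late, so it is central; the per cent of the stretch measures something else, the place on the way.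

B: Go on past the transition state, and stay with H5-C9 and H5-C5.

A: On the descent, for these two bonds, the point at 76% of the stretch of the path in which the bonds change has an electronic energy at B3LYP-D3(BJ)/def2-SVP in the gas phase of 0.5 kcal/mol above the minimum at the reactant end of the path, with 1.14 Å for H5-C9 (bond order 0.78), 1.69 Å for H5-C5 (0.14). From the point at 76% of that stretch the energy has 21.4 kcal/mol yet to fall to the minimum at the product end of the path. The step has a -20.9 kcal/mol reaction energy at B3LYP-D3(BJ)/def2-SVP in the gas phase, in electronic energy, between the minima at the two ends of the path.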